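First thought on seeing the structures: what has to move in `Brc1ccc([CH2:6][OH:5])cc1.C1CC1[CH:1]=[O:7]>>Brc1ccc([CH:6]=[O:5])cc1.C1CC1[CH2:1][OH:7]`?

The step drawn here, read from left to right, is an uncatalysed transfer of two hydrogens from an alcohol to a carbonyl group.

Here partner A is `[OH:5][CH2:6]c1ccc(Br)cc1`, which bears H5, H6, O5 and C6, and partner B is `[O:7]=[CH:1]C1CC1`, which bears C1 and O7. C6 carries H6 and the hydroxyl group O5-H5, and it is joined to a para-bromophenyl ring. C1 is the aldehyde carbon, double-bonded to O7 and joined to a cyclopropyl ring. H6-C1 and H5-O7 form, while H6-C6 and O5-H5 break. C6-O5 rises to a double bond and C1-O7 drops to a single bond.

The forecaster pictured H6 moving as a hydride from C6 to C1 and expected H5 to pass from O5 to O7 in one cyclic event. The forecaster judged this double transfer demanding because no metal would organise the two oxygens or polarise the carbonyl. It reasoned that the hydride between two carbons would overlap poorly with both. The forecaster expected the entropic cost of bringing two molecules together to add to the barrier. It reasoned that the conjugation gained in the product aldehyde should roughly balance what the small-ring aldehyde gives up. The forecaster concluded that the reaction should be close to thermoneutral, so the transition state should sit in the middle of the path. The forecaster pictured the hydride roughly midway between the two carbons, and it reasoned that the proton should bridge two oxygens sitting close together.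

Now the calculation. Unless something else is named, an energy here is a free energy (low modes after Grimme, 1 M) at ωB97M-V/def2-TZVP on geometries from B3LYP-D3(BJ)/def2-SVP in the gas phase and a barrier is counted from the separated molecules. The path runs in one stage, through a saddle point with a single imaginary frequency of 1514i cm-1.

How high is the climb? It comes out as a 36.7 kcal/mol barrier at ωB97M-V/def2-TZVP//B3LYP-D3(BJ)/def2-SVP in the gas phase, in free energy (low modes after Grimme, 1 M), above the separated molecules. The blind forecast of 42.0 kcal/mol for the barrier in free energy (low modes after Grimme, 1 M) above the separated molecules at ωB97M-V/def2-TZVP//B3LYP-D3(BJ)/def2-SVP in the gas phase was 5.3 kcal/mol too high. Next comes a reaction energy of 0.2 kcal/mol at ωB97M-V/def2-TZVP//B3LYP-D3(BJ)/def2-SVP in the gas phase, in free energy (low modes after Grimme, 1 M), between the separate, relaxed molecules of the two sides.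

Now the geometry. Around H6 the optimised structure has an H6-C1 distance of 1.35 Å at the transition state. The forecast of 1.38 Å for H6-C1 was 0.03 Å too long, which counts as a hit. On the other side of H6 stands an H6-C6 distance of 1.35 Å. For scale, take an H6-C6 distance of 1.11 Å at the reactant end of the path and an H6-C1 distance of 1.11 Å at the product end of the path.

At H5 there is an H5-O7 distance of 1.19 Å at the transition state; the forecast of 1.18 Å for H5-O7 was 0.01 Å too short, which counts as a hit. The partner distance is an O5-H5 distance of 1.20 Å. The reference values for this pair are an O5-H5 distance of 0.98 Å at the reactant end of the path and an H5-O7 distance of 0.97 Å at the product end of the path.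

On to the electrons. Bond orders are Wiberg bond orders in the IAO basis and charges are IAO charges, at B3LYP-D3(BJ)/def2-SVP. Partner A has given up 0.19 e of charge at the transition state, and partner B has taken up 0.19 e of charge at the transition state. On C6 the computed values are a charge of -0.03 e on C6 at the reactant end of the path and a charge of 0.13 e on C6 at the transition state. C1 carries a charge of 0.28 e on C1 at the reactant end of the path and a charge of 0.14 e on C1 at the transition state.

How far have the bonds come at the saddle point? The bond order of H6-C1 at the transition state, 0.46, and that of H5-O7, 0.45, are about the same, and the bond order of H6-C6 at the transition state, 0.46, and that of O5-H5, 0.43, are about the same. The two carbon-oxygen bonds show a bond order of 1.30 for C6-O5 at the transition state and a bond order of 1.30 for C1-O7. The four forming and breaking bonds have made 50% of their change in bond order on average, with a synchronicity of 0.99 at the transition state. H6-C1, H5-O7, H6-C6 and O5-H5 are about equally far along at the transition state. The blind forecast that the transition state would be central holds: this is a central transition state.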